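You have two molecules on the board, and you begin with the groups they carry: `CC(C)(C)C=[C:3]=[O:5].O=[C:6]=[CH:8]C(F)(F)F>>CC(C)(C)/C=[C:3]1\[O:5][C:6](=O)[C@H:8]1C(F)(F)F`. What sits on or next to the reacting atoms? Take the left-hand molecule, `CC(C)(C)C=[C:3]=[O:5]`. C3 is the central carbon of a chain of carbon, carbon and oxygen joined by two double bonds. It is doubly bonded to O5 on one side and, on the other, to a carbon that bears a hydrogen and a tert-butyl group. The tert-butyl group therefore stands next to C3, one carbon away and not on it. O5 carries nothing else. Now take the right-hand molecule, `O=[C:6]=[CH:8]C(F)(F)F`. C6 is again the central carbon, doubly bonded to an unlabelled oxygen and to C8. C8 bears a hydrogen and a trifluoromethyl group, so here the group stands directly on a reacting atom. Each partner carries one group, and in each the group stands on the carbon at the end of the chain.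

The step drawn here, read from left to right, is a [2+2] cycloaddition of two ketenes to a 4-alkylidene beta-lactone (the diketene type).

What has to change between the two sides? C8-C3 forms: this new bond joins the end carbon of the right-hand molecule to the central carbon of the left-hand one. C6-O5 forms: this new bond joins the central carbon of the right-hand molecule to the oxygen of the left-hand one. Two bonds form, and none breaks outright. C8-C6 drops to a single bond. C3-O5 drops to a single bond.

What does the product look like? Walk round it: C3 to O5, O5 to C6, C6 to C8, and C8 back to C3. The left-hand molecule gives C3 and O5 to that circuit, and the right-hand one gives C6 and C8. The product holds a four-membered ring. What stays outside the ring? C3 keeps its double bond to the carbon with the tert-butyl group, now an exocyclic double bond. C6 keeps its double bond to the unlabelled oxygen, which makes it the carbonyl carbon of the lactone. C8 keeps its hydrogen and its trifluoromethyl group and now has four different neighbours, so the product drawn has a stereocentre at C8.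

How far a bond has come means the share that it has made of its change in Wiberg bond order between the path's two ends; energies are electronic, at B3LYP-D3(BJ)/def2-SVP, in the gas phase, counted from the complex of the two partners.

The barrier comes to 31.5 kcal/mol, the reaction energy to -21.6 kcal/mol.

At the saddle point C8-C3 measures 1.75 Å (bond order 0.61) and C6-O5 measures 2.37 Å (bond order 0.15).

There the two forming bonds have come 38% of their way on the mean; in its class, 251 steps computed alike, the median is 33% and eight of ten lie between 26% and 44%: this step lies inside that span.

Up to a reaction energy of -30.8 kcal/mol, their median, these steps make up the more downhill half, with saddle points at a median of 28%; the other half at 39%: in this class the bonds have come less far at the saddle points of the more downhill steps; this step is of the less downhill half.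

Its class beside two others computed alike, in the order of their median reaction energies; each gives that median and the median of how far the bonds have come at the saddle points: 145 steps of the kind a 1,3-dipolar cycloaddition of an azide to an alkyne: -66.6 kcal/mol, 22%; this step's own class, 251 steps: -30.8 kcal/mol, 33%; 49 steps of the kind a loss of carbon monoxide from a pyrrole-2,3-dione to an imidoylketene: +39.7 kcal/mol, 75%.

Over the steps of this step's class the bond in C8-C3's place is the further along at the saddle point in 97 of every 100, the one in C6-O5's place in 0; in 3 the two are level or no call can be made; in this step C8-C3 is the further along.

Within 11 points of the median of this step's class: there lie eight of ten or more of its steps, and so much a next step of the class has to allow for; less far the more downhill that next step is. At the more reliable ωB97M-V/def2-TZVP the median reaction energy for the loss of carbon monoxide from a pyrrole-2,3-dione to an imidoylketene would be about +31 kcal/mol in place of +39.7 kcal/mol.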